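Start with the two molecules as drawn. The first, `CC(=O)[N-:2][N+:5](C)=[CH2:1]`, holds a chain of three reacting atoms. C1 is a terminal methylene carbon, doubly bonded to N5. N5 carries a methyl group and a formal positive charge. N2 carries the formal negative charge and an acetyl group. The second, `C/[CH:3]=[CH:7]/C=O`, is an alkene between C3 and C7, with a methyl group on C3 and an aldehyde group on C7.

The product, `CC(=O)[N:2]1[N:5](C)[CH2:1][C@H:3](C)[C@H:7]1C=O`, tells which atoms end up joined. C1-C3 forms and N2-C7 forms. The carbon end of the three-atom chain thus goes to the alkene carbon that bears the methyl group, and the nitrogen end goes to the carbon next to the aldehyde. In the drawn structures C1-N5 drops to a single bond, and C3-C7 drops to a single bond as well. The ring of the drawn product has five members, two of them nitrogen, and both formal charges are gone. The transition state treated here is the exo one, with the aldehyde carbonyl s-cis to the C3-C7 double bond.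

That leaves several things open. Where do the reacting atoms stand at the reactant end of the path? How high is the climb? Where on the path does the top lie? Do the two new bonds grow side by side, or one after the other? And what does the product end look like?

Two conventions are needed to follow the path. On the energies: energies are given in electronic energy at B3LYP-D3(BJ)/def2-SVP in the gas phase, unless something else is named, and a barrier is counted from the complex of the two partners. On the bonds: bond orders are Wiberg bond orders in the IAO basis.

Look at the reactant end, at the two gaps that have to close, one between carbon and carbon and one between nitrogen and carbon. In the calculation, at 1% of the stretch of the path in which the bonds change the electronic energy at B3LYP-D3(BJ)/def2-SVP in the gas phase is 2.6 kcal/mol above the complex of the two partners, with C1-C3 at 2.76 Å (bond order 0.07), N2-C7 at 2.69 Å (0.04).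

How high is the top? The computed path passes over an 8.6 kcal/mol barrier in electronic energy above the complex of the two partners at B3LYP-D3(BJ)/def2-SVP in the gas phase. Single-point energies on the same geometries give a 13.5 kcal/mol barrier in electronic energy above the complex of the two partners at ωB97M-V/def2-TZVP//B3LYP-D3(BJ)/def2-SVP in the gas phase.

Where along the bond changes does that top sit? According to the computed path, the transition state comes at 39% of the stretch of the path in which the bonds change.

Now the question of sequence. One new bond joins two carbon atoms; the other joins the acetyl-bearing nitrogen to the carbon beside the aldehyde. Which of them moves ahead? As the bond orders show, along the path C1-C3 changes before N2-C7.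

What remains is the product end. The things to look at there are the two new ring bonds and the energy relative to the starting complex. On the computed path, at 98% of the stretch of the path in which the bonds change the electronic energy at B3LYP-D3(BJ)/def2-SVP in the gas phase is 18.6 kcal/mol below the complex of the two partners, with C1-C3 at 1.55 Å (bond order 0.96), N2-C7 at 1.61 Å (0.87).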